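`C/[N:7]=[CH:1]/[C:2](C(F)(F)F)=[CH:9]\[O:6][C:5](C)=O>>C[N:7](/[CH:1]=[C:2](/C(F)(F)F)[CH:9]=[O:6])[C:5](C)=O`

`C/[N:7]=[CH:1]/[C:2]([N+](=O)[O-])=[CH:9]\[O:6][C:5](C)=O>>C[N:7](/[CH:1]=[C:2](/[N+](=O)[O-])[CH:9]=[O:6])[C:5](C)=O`

Each of the two reactions drawn here, read from left to right, is a 1,5-shift of an acyl group from oxygen to nitrogen.

Same in both members: the backbone is a five-atom chain, N7, C1, C2, C9, O6. N7 carries a methyl group and is double-bonded to C1, C2 is double-bonded to C9, and O6 carries an acetyl group whose carbonyl carbon is C5. Each reactant is an imine and an enol acetate in one molecule. The bond changes are the same too: N7-C5 forms and O6-C5 breaks. Along the chain, N7-C1 drops to a single bond, C1-C2 rises to a double bond, C2-C9 drops to a single bond and C9-O6 rises to a double bond. The one change is the group on C2: a trifluoromethyl group in the trifluoromethyl member, a nitro group in the nitro member. C2 is the middle atom of the chain, with C1 between it and N7 and C9 between it and O6. It has no part in N7-C5 or O6-C5, and it is no neighbour of N7, O6 or C5. Products: in each, N7 holds the methyl and acetyl groups, C1 is double-bonded to C2, and C9 and O6 make up an aldehyde group on C2, next to the varied group.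

Which barrier is the lower is said only for gaps over 1.0 kcal/mol; either member's barrier starts from the reactant at its lowest located minimum; the level and the medium stay the same throughout: B3LYP-D3(BJ)/def2-SVP, in the gas phase; both kinds of energy rest on the geometries computed at B3LYP-D3(BJ)/def2-SVP, and the harmonic frequencies are computed there too; a free energy here means 298.15 K and an ideal gas at 1 atm for every molecule. The trifluoromethyl member comes to a barrier of 8.0 kcal/mol in electronic energy, the nitro member to one of 5.0 kcal/mol; the nitro member's is the lower by 3.0 kcal/mol. The trifluoromethyl member's barrier stands at 10.1 kcal/mol and the nitro member's at 6.4 kcal/mol in free energy: the nitro member has the lower one, by 3.7 kcal/mol. With the change of the kind of energy the trifluoromethyl member's barrier moves by +2.1 kcal/mol and the nitro member's by +1.4 kcal/mol; the nitro member's barrier less the trifluoromethyl member's makes a gap of -3.0 kcal/mol before the change and of -3.7 kcal/mol after, a move of 0.7 kcal/mol. Across 171 counted pairs of 150 reactions in this class, a single barrier moves by a median of 2.2 kcal/mol, the gap of a pair by a median of 0.4 kcal/mol, signs left aside; eight of ten gaps keep within 1.0 kcal/mol; where the gap is called in electronic energy, in 104 pairs, the order holds in free energy in 93, turns in none and is too close to call in 11; this pair is among those counted. Should a further pair of this class come up, the gap in electronic energy carries over to free energy as it is, within 1.0 kcal/mol in eight cases of ten; a barrier by itself moves by 2.2 kcal/mol in the median, at least twice as far as a gap (0.4 kcal/mol); none of these numbers says how accurate the harmonic treatment is. The gap of this pair moves by 0.7 kcal/mol, which lies within the 1.0 kcal/mol of eight in ten; the nitro member has the lower barrier in electronic energy and in free energy alike: the order holds.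

How often such an estimate holds was counted on some computed cases of the class; for further cases it may hold less often.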